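The bonds to make and break can be read straight off `COc1cc[n:5]cc1.[CH2:6]1[O:7][O:1]1>>COc1cc[n+:5]([O-:7])cc1.[CH2:6]=[O:1]`: N5-O7 forms, O7-O1 breaks and O7-C6 breaks. As drawn, from left to right, this step is an oxidation of a pyridine at nitrogen to its N-oxide by a dioxirane.

Now the drawing, the way I would read any scheme. The left-hand partner `COc1cc[n:5]cc1` is a six-membered ring with a methoxy group on the carbon opposite the nitrogen. The other partner `[CH2:6]1[O:7][O:1]1` is a three-membered ring holding one carbon and two oxygens. O7 leaves that small ring and ends up on N5, which carries a formal plus charge in the product, while O7 carries a formal minus. O1 stays on C6, and O1-C6 rises to a double bond, which gives formaldehyde, `C=O`.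

The calculation located the saddle point of this step and the minima on both sides at B3LYP-D3(BJ)/def2-SVP. Every other level here is a single point on those same structures. For anyone who wants to plan with these numbers, two things are open. How high is the barrier for moving O7 onto N5? And how far does that figure differ when B3LYP/6-31G(d) and M06-2X/6-31G(d) are applied to the same structures?

Unless something else is named, an energy here is an electronic energy at B3LYP-D3(BJ)/def2-SVP in the gas phase and a barrier is counted from the separated molecules. Take the single points in turn. With B3LYP-D3(BJ)/def2-SVP as the reference, B3LYP/6-31G(d)//B3LYP-D3(BJ)/def2-SVP gives a barrier, counted from the separated molecules, that is 3.2 kcal/mol higher, in electronic energy in the gas phase. On to the second single point: with B3LYP-D3(BJ)/def2-SVP as the reference, M06-2X/6-31G(d)//B3LYP-D3(BJ)/def2-SVP gives a barrier, counted from the separated molecules, that is 14.2 kcal/mol higher, in electronic energy in the gas phase.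

Those are differences, and a chemist also wants the barriers themselves. The geometry's own level gives an 8.8 kcal/mol barrier at B3LYP-D3(BJ)/def2-SVP in the gas phase, in electronic energy, above the separated molecules. The first single point comes to a 12.0 kcal/mol barrier at B3LYP/6-31G(d)//B3LYP-D3(BJ)/def2-SVP in the gas phase, in electronic energy, above the separated molecules. The second single point comes to a 23.0 kcal/mol barrier at M06-2X/6-31G(d)//B3LYP-D3(BJ)/def2-SVP in the gas phase, in electronic energy, above the separated molecules.

Now the far end of the path. With O7 on N5 and formaldehyde released, where do the two product molecules lie against the two starting ones? The geometry's own level assigns the step a -31.5 kcal/mol reaction energy at B3LYP-D3(BJ)/def2-SVP in the gas phase, in electronic energy, between the separate, relaxed molecules of the two sides. The first single point assigns it a -26.6 kcal/mol reaction energy at B3LYP/6-31G(d)//B3LYP-D3(BJ)/def2-SVP in the gas phase, in electronic energy, between the separate, relaxed molecules of the two sides. The second single point assigns it a -21.5 kcal/mol reaction energy at M06-2X/6-31G(d)//B3LYP-D3(BJ)/def2-SVP in the gas phase, in electronic energy, between the separate, relaxed molecules of the two sides. Outside that comparison, ωB97M-V/def2-TZVP, which benchmarks usually find more accurate, gives this step a barrier of 19.4 kcal/mol and a reaction energy of -24.5 kcal/mol on the same geometries.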